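`CS(=O)(=O)[N:4]=[N+:6]=[N-:7].N#C/[CH:1]=[CH:3]\C#N`

Student: When this azide meets this alkene, which bonds change, and how high does the energy go on the way to the ring?

Tutor: Let us take it one bond at a time. Two new bonds have to be made, N4-C1 and N7-C3. Nothing is drawn as broken outright, but N4-N6 drops to a single bond, and C1-C3 drops to a single bond. Here is the reaction as drawn: `CS(=O)(=O)[N:4]=[N+:6]=[N-:7].N#C/[CH:1]=[CH:3]\C#N>>CS(=O)(=O)[N:4]1[N:6]=[N:7][C@H:3](C#N)[C@@H:1]1C#N`

Read the left side atom by atom. In the azide, N4 carries the sulfonyl group, which has a methyl group on its sulfur, and N4 is joined to N6. N6 is joined in turn to N7, the terminal nitrogen of the chain. N6 has a formal plus charge and N7 a formal minus charge. In the alkene, C1 and C3 are joined by the double bond, and each of them holds one hydrogen and one cyano group.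

Now read the right side. N4 is joined to the sulfonyl group, to N6 and to C1, and N7 is joined to N6 and to C3. The three nitrogens and the two alkene carbons make a ring of five atoms, in the sequence N4, N6, N7, C3, C1. C1 and C3 still hold their cyano groups, and the drawing carries no formal charges on this side.

As drawn, from left to right, this step is a 1,3-dipolar cycloaddition of an azide to an alkene.

We need two conventions to follow it along the path. The charges are IAO charges and the bond orders are of Wiberg's kind, in the IAO basis. Here the level is B3LYP-D3(BJ)/def2-SVP in the gas phase, energies are told in electronic energy and a barrier is measured from the complex of the two partners, save where something else is named.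

Keep your eye on the two pairs of atoms that have to bond. How far apart do N4 and C1 stand on the path, and N7 and C3? The point at 27% of the stretch of the path in which the bonds change has an electronic energy at B3LYP-D3(BJ)/def2-SVP in the gas phase of 20.5 kcal/mol above the complex of the two partners, with 2.24 Å for N4-C1 (bond order 0.16), 2.37 Å for N7-C3 (0.15).

Where does the transition state lie? The transition state is reached at 51% of the stretch of the path in which the bonds change. The two forming bonds have made 43% of their change in bond order at the transition state, on average: by that measure (under 40% early, over 60% late) it is central; where it lies on the way, in per cent of the stretch, is another measure. The path runs in one stage.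

How high is that transition state? The calculation gives a 25.9 kcal/mol barrier at B3LYP-D3(BJ)/def2-SVP in the gas phase, in electronic energy, above the complex of the two partners, next to a 29.0 kcal/mol barrier at ωB97M-V/def2-TZVP//B3LYP-D3(BJ)/def2-SVP in the gas phase, in electronic energy, above the complex of the two partners.

Now return to N4-C1 and N7-C3. The point at 99% of the stretch of the path in which the bonds change has an electronic energy at B3LYP-D3(BJ)/def2-SVP in the gas phase of 2.1 kcal/mol above the complex of the two partners, with 1.53 Å for N4-C1 (bond order 0.90), 1.61 Å for N7-C3 (0.89). From the point at 99% of that stretch the energy has 5.8 kcal/mol yet to fall to the minimum at the product end of the path. The step as a whole comes out with a -3.7 kcal/mol reaction energy at B3LYP-D3(BJ)/def2-SVP in the gas phase, in electronic energy, between the minima at the two ends of the path. On the same geometries the more reliable ωB97M-V/def2-TZVP gives this step a reaction energy of -11.1 kcal/mol.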